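The bonds to be made in `C[C:2](C)=[S+:9][O-:1].CO/[CH:6]=[CH:7]/C=O>>CO[C@@H:6]1[C:2](C)(C)[S:9][O:1][C@H:7]1C=O` are C2-C6 and O1-C7. No bond has to be broken outright. C2-S9 drops to a single bond, and C6-C7 drops to a single bond. S9-O1 is drawn as a single bond on both sides of the arrow.

Take the partners in turn. In `C[C:2](C)=[S+:9][O-:1]` the chain of C2, S9 and O1 offers three atoms: C2 carries two methyl groups and a double bond to S9, S9 bears a formal positive charge, and O1, bonded to S9 alone, bears a formal negative charge. The ends of that chain are C2 and O1, and these are the two atoms that receive new bonds. In `CO/[CH:6]=[CH:7]/C=O` the carbon-carbon double bond offers two atoms: C6 carries a methoxy group through its oxygen, and C7 carries a formyl group. Each end of the chain meets one carbon of that double bond: C2 bonds to C6, the carbon with the methoxy group, and O1 bonds to C7, the carbon with the formyl group.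

The product `CO[C@H:6]1[C@H:7](C=O)[O:1][S:9][C:2]1(C)C` is a five-membered ring of C2, S9, O1, C7 and C6, with no formal charge on S9 or O1. The ring keeps both methyl groups on C2, the methoxy group on C6 and the formyl group on C7, and S9 lies between C2 and O1. The transition state has the reacting atoms in a ring of five atoms, and its shape is exo, with the formyl group s-cis to the reacting C6-C7 double bond. What remains is the height of that saddle point.

Each number in a solvent rests on single points at the gas-phase geometries, in electronic energy at B3LYP-D3(BJ)/def2-SVP, and is set against the gas phase; the barrier is counted from the complex of the two partners; up to 0.5 kcal/mol counts as about the same. For this step the calculation gives a barrier of 26.0 kcal/mol in the gas phase. The conductor-like model raises the barrier by 1.4 kcal/mol in acetonitrile and raises it by 0.8 kcal/mol in toluene. SMD raises the barrier by 0.8 kcal/mol in acetonitrile and raises it by 0.6 kcal/mol in toluene. Between the conductor-like model and SMD the barrier differs most for acetonitrile: by 0.6 kcal/mol, SMD's being the lower. By charge is meant the IAO charge. The labelled atoms are O1 and S9, the oxygen and sulfur of the chain, C2, the carbon with the two methyl groups, C6, the carbon with the methoxy group, and C7, the carbon with the formyl group; at them C2-C6 and O1-C7 form, C2-S9 and C6-C7 each drop to a single bond, and S9-O1 is drawn single on both sides. Signs aside, the labelled atoms bear 0.65 e less charge at the transition state than at the reactant end of the path. In every 100 steps computed alike whose labelled atoms bear over 0.10 e less charge, signs aside, at the transition state, acetonitrile in the conductor-like model lowers the barrier in 31, raises it in 33 and leaves it about the same in 36: this step belongs to the 33 with the higher barrier; in SMD acetonitrile raises this step's barrier. A basis as small as def2-SVP describes oxidised sulfur poorly. With the geometries unchanged, a better level, ωB97M-V/def2-TZVP, gives this step a gas-phase barrier of 35.4 kcal/mol.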